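The starting structure, `CO[C:6]1=[CH:9][C@H:1](OC(C)=O)[C:5]1=O`, is a four-membered ring. Going round it one meets C5, C6, C9 and C1. C5 is the ring carbonyl carbon. C6 carries a methoxy group and is joined by the drawn double bond to C9, which bears a hydrogen. C1 carries an acetoxy group and a hydrogen, and it is bonded to C5. Both ring neighbours of C5 carry an oxygen substituent.

What has to change? The bond C5-C1 breaks, and the ring opens. C5-C6 rises to a double bond, which gives a ketene at C5. C9-C1 rises to a double bond, and C6-C9 drops to a single bond.

Where, then, is the fork? The list of changing bonds is the same on both paths, and the paths go by the name of the alkene they end in. One ends in the Z-alkene `CO[C:6](=[C:5]=O)/[CH:9]=[CH:1]\OC(C)=O`, the other in the E-alkene `CO[C:6](=[C:5]=O)/[CH:9]=[CH:1]/OC(C)=O`. C1 keeps its acetoxy group and its hydrogen on both.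

Which of the two alkenes comes with the lower barrier? The forecaster reasoned that the two paths would differ in the sense of rotation at C1. The forecaster thought that outward rotation would carry the acetoxy group away from the forming ketene, and that inward rotation would carry it toward C6. It reasoned that the lone pairs of the acetoxy oxygen would make the group a net donor toward the breaking bond. The forecaster argued that a filled orbital on that oxygen would mix favourably with the developing pi system on outward rotation, and that inward rotation would force it into repulsive overlap with the breaking bond. It expected that the inward path would also pay a penalty for pressing the acetoxy group against C6 and the ketene. The forecaster reasoned that outward rotation would place the acetoxy group trans to C6 across the new alkene, and that this would give the E-alkene. It judged that inward rotation would give the Z-alkene. The forecaster expected that the E-alkene path would have the lower barrier, and it also guessed how wide the gap would be.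

Barriers are counted from the reactant at its lowest located minimum; unless something else is named they are given in electronic energy, in the gas phase, at ωB97M-V/def2-TZVP//B3LYP-D3(BJ)/def2-SVP. On the order of the two paths, the blind forecast that the E-alkene path would have the lower barrier holds: the barrier in electronic energy above the reactant at its lowest located minimum at ωB97M-V/def2-TZVP//B3LYP-D3(BJ)/def2-SVP in the gas phase on the E-alkene path, 31.0 kcal/mol, is lower than that on the Z-alkene path, 42.0 kcal/mol. The blind forecast of 6.0 kcal/mol for the gap by which the E-alkene path would lie below the other, both barriers taken in electronic energy above the reactant at its lowest located minimum at ωB97M-V/def2-TZVP//B3LYP-D3(BJ)/def2-SVP in the gas phase, came out 5.0 kcal/mol too small.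

What does the breaking bond look like at the top of each path? Take the Z-alkene path: its optimised saddle point has C5-C1 at 2.23 Å at the Z-alkene transition state. The E-alkene path then shows C5-C1 at 2.19 Å at the E-alkene transition state.

How do the two paths stand against each other? The E-alkene path is favoured over the Z-alkene path, of the paths computed, and the barrier in electronic energy above the reactant at its lowest located minimum at ωB97M-V/def2-TZVP//B3LYP-D3(BJ)/def2-SVP in the gas phase of the Z-alkene path lies 11.0 kcal/mol above that of the E-alkene path.

What sets the two saddle points apart? Bond orders are Wiberg bond orders in the IAO basis and charges are IAO charges, at B3LYP-D3(BJ)/def2-SVP. Look at the two carbons of the breaking bond: the two paths are about the same in the charge on C5 and the charge on C1, all at the transition state. And where does each saddle point stand between its two ends? The transition state is late in both paths.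

The two products remain. The reaction energy in electronic energy between the separate, relaxed molecules of the two sides at ωB97M-V/def2-TZVP//B3LYP-D3(BJ)/def2-SVP in the gas phase on the E-alkene path, 13.1 kcal/mol, is higher than that on the Z-alkene path, 10.5 kcal/mol.

For a view of how the gap hangs on the method, the barrier in electronic energy above the reactant at its lowest located minimum at B3LYP-D3(BJ)/def2-SVP in the gas phase on the Z-alkene path, 37.4 kcal/mol, is higher than that on the E-alkene path, 26.5 kcal/mol.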